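Two drawings to read, and I take them in order: `C[CH:5](N)[C:10](OO)=[CH2:6]>>C[C@:5]1(N)[CH2:6][C@H:10]1OO` and `C[C:7](=O)[CH2:8][C:1](O)=[C:12](C)C>>C[C:7](=O)[C:12](C)(C)[C:1](O)=[CH2:8]`.

Which has the higher barrier, the hydrogen shift that closes a cyclopropane in the first reaction or the acetyl shift along an enol in the second reaction, and is it the same one in electronic energy and in free energy?

I start with the first reaction. Its reactant is a short open chain, and I read it atom by atom. C5 carries a methyl group, an amino group and the hydrogen H5. C10 stands next to C5 and carries a hydroperoxy group. C6 is a methylene end, double-bonded to C10. So the reactant is an alkene with a hydroperoxy group on one alkene carbon and an amino-bearing carbon beside it. I count seven heavy atoms: four carbons, one nitrogen, two oxygens.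

Now the right side. C5 has lost H5. C10 now carries the former H5. C5, C6 and C10 are joined in a ring of three carbons, a cyclopropane. I commit to the list of changes. C5-H5 breaks. C10-H5 forms. C5-C6 forms. C10-C6 drops to a single bond. That makes two bonds formed, one broken and one double bond gone.

H5 travels one carbon along, from C5 to its neighbour C10. The methylene end C6 starts on C10 alone and ends on both C10 and C5. The hydroperoxy group stays on C10, with its oxygen-oxygen link intact. The methyl group and the amino group stay on C5. C6 keeps its two hydrogens.

What is new at the end? A ring, and no alkene any more. The product is drawn with a set configuration at C5 and at C10, and each of these carbons carries four different groups.

I also count the bonds to hydrogen in the reactant. Three sit in the methyl group, two in the amino group, one at C5, one in the hydroperoxy group and two at C6. That makes nine. The product has nine too, one of them in a new place.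

On to the second reaction. Its reactant is an open chain as well, with two oxygens and no nitrogen. C7 is a ketone carbon: it carries a doubly bonded oxygen and a methyl group. C8 is a methylene group between C7 and C1. C1 carries a hydroxyl group and is double-bonded to C12. C12 carries two methyl groups. So this molecule is a ketone and an enol in one chain. I count nine heavy atoms: seven carbons and two oxygens.

Now its right side. C7 still carries its oxygen and its methyl group, but its neighbour is now C12. C12 is bonded to C7, C1 and two methyl groups, four carbons in all. C1 still carries the hydroxyl group. C8 is now a methylene end, double-bonded to C1.

The list of changes again. C7-C12 forms. C8-C7 breaks. C8-C1 rises to a double bond. C1-C12 drops to a single bond. That makes one bond formed, one broken, and a double bond that has moved one place along the chain.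

The acetyl group, C7 with its oxygen and its methyl group, travels from C8 to C12, and both of these carbons stand on C1. The product is still a ketone and still an enol. No ring appears anywhere.

Bonds to hydrogen here: three in the acetyl methyl group, two at C8, one in the hydroxyl group and six in the two methyl groups on C12. That makes twelve. All twelve are still there on the right side, each on its old atom.

Now I lay the two side by side. Each product holds exactly the atoms of its reactant. Each reaction carries one group from one carbon to another. Each turns one carbon-carbon double bond into a single bond. The calculation has the reacting atoms of each reaction in a ring of four atoms at the saddle point.

The differences are plain on the page. The traveller in the first reaction is a lone hydrogen, and the traveller in the second reaction is an acetyl group. The first reaction ends in a cyclopropane, and the second reaction ends in an open chain. The first reaction uses up its alkene, and the second reaction ends with an enol again. Nitrogen and an oxygen-oxygen link appear in the first reaction alone, and a ketone in the second reaction alone.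

Set beside each other, in the first reaction a hydrogen is among the atoms whose bonds form or break, in the second reaction none is; both start from one molecule and end as one; the two are paired because their electronic barriers lie within 5.0 kcal/mol, their heavy atoms within three, they share no molecule and are not of one class.

The level is ωB97M-V/def2-TZVP on geometries from B3LYP-D3(BJ)/def2-SVP in the gas phase throughout; each barrier is counted from the minimum at the reactant end of the path.

Temperature 298.15 K; zero-point and thermal terms from a frequency calculation at B3LYP-D3(BJ)/def2-SVP.

The barrier of the first reaction, kind by kind, in kcal/mol: 58.9 (electronic energy), 55.0 (with zero-point energy), 54.7 (enthalpy), 55.4 (free energy, harmonic, 1 atm), 55.2 (free energy, low modes after Grimme, 1 M).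

The barrier of the second reaction, kind by kind, in kcal/mol: 57.3 (electronic energy), 56.2 (with zero-point energy), 55.6 (enthalpy), 57.8 (free energy, harmonic, 1 atm), 57.2 (free energy, low modes after Grimme, 1 M).

Back at the two arrows, I count what stands on the left of each and what stands on the right.

A move of the standard state from 1 atm to 1 M changes neither free-energy barrier: one species goes in and one saddle point comes out in each reaction.

Apart from the standard state, the last step moves the first reaction's barrier by -0.2 and the second's by -0.6 kcal/mol: the low modes' treatment after Grimme.

In electronic energy the first reaction's barrier is the higher by 1.6 kcal/mol; in free energy (low modes after Grimme, 1 M) the second reaction's is, by 2.0 kcal/mol: the order has turned round.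

Zero-point energy gives -2.8, the step to enthalpy +0.3, the step to free energy -1.5 and the last step +0.4 kcal/mol to the first reaction's barrier less the second's: in sum -3.6 kcal/mol, from +1.6 kcal/mol in electronic energy to -2.0 kcal/mol in free energy (low modes after Grimme, 1 M); a plus raises the first reaction's barrier against the second's.

The largest of the four parts is that of zero-point energy; in 74 of every 100 pairs of this kind (a hydrogen at the changing bonds in one reaction alone; both from one molecule to one) drawn as this one is, computed alike, in which one step leads at all, the same step leads.

Adding zero-point energy moves the first reaction's barrier by -3.9 and the second reaction's by -1.1 kcal/mol: the first reaction's step is the lower by 2.8 kcal/mol.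

C5-H5 is the bond that breaks at the carbon bearing the methyl group and the amino group, right beside the alkene carbon C10.

In the calculation, the first reaction has nine modes above 2,500 cm-1 in the reactant and eight at the saddle point; the second has twelve and twelve; in both the first count equals the number of bonds to hydrogen atoms; C5-H5, the one bond to hydrogen that breaks in the first reaction, stands beside one such mode that is missing at its saddle point; the second reaction has no bond to hydrogen that breaks and keeps every such mode.

Stretches of bonds to hydrogen on one side, everything else on the other: of the two zero-point steps the modes above 2,500 cm-1 give -4.7 in the first reaction and +0.4 kcal/mol in the second, 5.1 kcal/mol apart, the lower in the first reaction; all other modes together give +0.8 in the first and -1.5 kcal/mol in the second.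

Back to my own pair, the hydrogen shift and the acetyl shift: as in 79 of 100 pairs of this kind, the reaction with a hydrogen among the atoms whose bonds form or break has the lower zero-point step; this share is counted over all pairs of the kind, and asks only which zero-point step is the lower.

In the first reaction one stretch of a bond to hydrogen, a mode above 2,500 cm-1, is there in the reactant and not at the saddle point: that of the bond that breaks; its zero-point energy comes off the barrier; the modes above 2,500 cm-1 put 5.1 kcal/mol between the two zero-point steps, and all other modes together take back 2.3 kcal/mol of it.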